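A: Begin with what the forecaster could see: the drawn structures, the list of bonds that change, the level and the medium. What it could not see was any number from the calculation.

B: Then give me the structures.

A: The reactant is `O=[C:2]1[CH2:3][CH2:4][C@@H:8]1OC(F)(F)F`, a four-membered ring ketone. C2 is the carbonyl carbon, C3 and C4 are the two methylene carbons, and C8 bears the trifluoromethoxy group. The products are `O=[C:2]=[CH2:3]` and `FC(F)(F)O[CH:8]=[CH2:4]`.

B: So the ring comes apart across two opposite sides.

A: Yes. C3-C4 breaks and C8-C2 breaks. C3-C2 rises to a double bond in one fragment, and C4-C8 rises to a double bond in the other.

B: How did the forecaster get from there to a barrier?

A: The forecaster reasoned that two carbon-carbon single bonds are given up for two new pi bonds. It expected the opening of the small ring to help, but it thought that this help would not make the step cheap. The forecaster thought the oxygen on C8 could lend a lone pair as C8 lets go of C2. It reasoned that the trifluoromethyl group should weaken that donation, so the barrier was expected to stay high.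

B: And the geometry at the saddle point?

A: The forecaster argued that the oxygen on C8 and the carbonyl group on C2 would both assist the cleavage of C8-C2. It therefore expected C8-C2 to be stretched a great deal while C3-C4 would be lengthened only a little. The forecaster pictured the two fragments as still on their way to their final shapes, so the saddle point should lie midway along the path.

B: Now the calculation. Where do the two bonds start?

A: The optimised ring has a C3-C4 distance of 1.56 Å at the reactant end of the path and a C8-C2 distance of 1.55 Å.

B: What becomes of C3-C4 at the saddle point?

A: The computed structure has a C3-C4 distance of 2.46 Å at the transition state. For this bond, the forecast of 1.95 Å for C3-C4 is 0.51 Å shorter than the calculated value.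

B: And its partner across the ring?

A: There the calculation finds a C8-C2 distance of 1.78 Å. The forecast of 2.30 Å for C8-C2 is 0.52 Å longer than the calculated value.

B: Lengths are one gauge. How far have the bond orders come?

A: A convention comes with that: bond orders are Wiberg bond orders in the IAO basis and charges are IAO charges, at B3LYP-D3(BJ)/def2-SVP. By this gauge, C3-C4 has covered 65% of the way to its product bond order at the transition state, and C8-C2 has covered 38% of the way to its product bond order.

B: What of the pair as a whole?

A: The two breaking bonds have made 52% of their change in bond order on average. On the position of the saddle point, the blind forecast that the transition state would be central holds: the saddle point is central.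

B: That leaves the height. What kind of energy is it?

A: The convention is this: unless something else is named, an energy here is a free energy (harmonic, 1 M) at B3LYP-D3(BJ)/def2-TZVP on geometries from B3LYP-D3(BJ)/def2-SVP in the gas phase, and a barrier is counted from the minimum at the reactant end of the path. The climb out of the ring comes out as a barrier of 46.4 kcal/mol in free energy (harmonic, 1 M) above the minimum at the reactant end of the path at B3LYP-D3(BJ)/def2-TZVP//B3LYP-D3(BJ)/def2-SVP in the gas phase.

B: Set against that number?

A: As to the height, the blind forecast of 48.0 kcal/mol for the barrier in free energy (harmonic, 1 M) above the minimum at the reactant end of the path at B3LYP-D3(BJ)/def2-TZVP//B3LYP-D3(BJ)/def2-SVP in the gas phase lies 1.6 kcal/mol over the calculated value and counts as a hit.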